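How high is the barrier of this step, when one saddle point seems to carry several different numbers?

Look first at what is drawn: `C1CC1/[CH:2]=[S+:7]/[O-:8].C[C:1]#[C:9]c1ccoc1>>C[C:1]1=[C:9](c2ccoc2)[O:8][S:7][C@@H:2]1C1CC1`. C2 carries a cyclopropyl group and is double-bonded to S7, which bears O8. In the alkyne, C1 carries a methyl group and C9 carries a furan ring. Two bonds form, C2-C1 and O8-C9, while C2-S7 drops to a single bond and C1-C9 drops from a triple to a double bond. The product ring holds C1, C9, O8, S7 and C2, five atoms as drawn.

The step drawn here, read from left to right, is a 1,3-dipolar cycloaddition of a sulfine (a thiocarbonyl oxide) to an alkyne.

The forecaster reasoned that the sulfine should be a fairly reactive dipole, mistaking its sulfur-oxygen link for a weak one that would readily become a single bond in a ring; that link is drawn single on both sides, but in the sulfine it is strong, with partial double-bond character. The forecaster judged the alkyne a decent dipolarophile because of its aryl group. It reasoned that two pi bonds would be traded for two new sigma bonds, which should release energy. It expected the weak sulfur-oxygen bond kept in the ring and the lost conjugation of alkyne and aryl group to offset part of that, though it was mistaken to count the conjugation as lost, since the furan stays conjugated with the C1-C9 double bond.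

Now for the numbers, and first the convention behind them: unless something else is named, an energy here is an electronic energy at ωB97M-V/def2-TZVP on geometries from B3LYP-D3(BJ)/def2-SVP in the gas phase, and a barrier is counted from the separated molecules. The calculation finds a 24.0 kcal/mol barrier in electronic energy above the separated molecules at ωB97M-V/def2-TZVP//B3LYP-D3(BJ)/def2-SVP in the gas phase. For the height of this climb, the blind forecast of 16.0 kcal/mol for the barrier in electronic energy above the separated molecules at ωB97M-V/def2-TZVP//B3LYP-D3(BJ)/def2-SVP in the gas phase was 8.0 kcal/mol too low.

That figure is only the first kind of energy. With zero-point energy included, the saddle point has a 25.1 kcal/mol barrier in electronic energy with zero-point energy above the separated molecules at ωB97M-V/def2-TZVP//B3LYP-D3(BJ)/def2-SVP in the gas phase.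

The enthalpy of activation is the heat that must be taken up at constant pressure to bring the starting molecules to the saddle point. Here that quantity appears as a 24.5 kcal/mol barrier in enthalpy above the separated molecules at ωB97M-V/def2-TZVP//B3LYP-D3(BJ)/def2-SVP in the gas phase.

Free energy is the next kind, and it brings a 38.8 kcal/mol barrier in free energy (harmonic, 1 atm) above the separated molecules at ωB97M-V/def2-TZVP//B3LYP-D3(BJ)/def2-SVP in the gas phase. Treating the low modes after Grimme yields a 39.3 kcal/mol barrier in free energy (low modes after Grimme, 1 atm) above the separated molecules at ωB97M-V/def2-TZVP//B3LYP-D3(BJ)/def2-SVP in the gas phase. The standard state is the last thing on our list, and the harmonic treatment then offers a 36.9 kcal/mol barrier in free energy (harmonic, 1 M) above the separated molecules at ωB97M-V/def2-TZVP//B3LYP-D3(BJ)/def2-SVP in the gas phase. The Grimme treatment offers a 37.5 kcal/mol barrier in free energy (low modes after Grimme, 1 M) above the separated molecules at ωB97M-V/def2-TZVP//B3LYP-D3(BJ)/def2-SVP in the gas phase.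

So far every count has begun at the separated molecules. The two partners also form a complex, and that minimum is a starting point of its own. From there the computed climb is a 28.7 kcal/mol barrier in electronic energy above the complex of the two partners at ωB97M-V/def2-TZVP//B3LYP-D3(BJ)/def2-SVP in the gas phase. The same saddle point, in free energy, shows a 30.4 kcal/mol barrier in free energy (low modes after Grimme, 1 atm) above the complex of the two partners at ωB97M-V/def2-TZVP//B3LYP-D3(BJ)/def2-SVP in the gas phase. Counted from the complex of the two partners the barrier in electronic energy at B3LYP-D3(BJ)/def2-SVP in the gas phase is 7.6 kcal/mol higher than counted from the separated molecules. Keep basis-set superposition in mind: with a double-zeta basis, partners that sit close use each other's basis functions, so the complex and the saddle point both come out a few kcal/mol too low relative to the separated molecules.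

Where does the step lead? The path ends with a reaction energy in electronic energy between the minima at the two ends of the path at ωB97M-V/def2-TZVP//B3LYP-D3(BJ)/def2-SVP in the gas phase that comes to -45.1 kcal/mol. The geometry method gives a reaction energy in electronic energy between the minima at the two ends of the path at B3LYP-D3(BJ)/def2-SVP in the gas phase that comes to -52.8 kcal/mol. The relaxed molecules show a reaction energy in electronic energy between the separate, relaxed molecules of the two sides at ωB97M-V/def2-TZVP//B3LYP-D3(BJ)/def2-SVP in the gas phase that comes to -49.9 kcal/mol. The blind forecast of -38.0 kcal/mol for the reaction energy in electronic energy between the separate, relaxed molecules of the two sides at ωB97M-V/def2-TZVP//B3LYP-D3(BJ)/def2-SVP in the gas phase was 11.9 kcal/mol too high.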